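I make molecules for a living, so I start with the drawing. The starting anion is `C[C:2](C)(c1ccc(C(F)(F)F)cc1)[C:9](=[O:1])[N-:5][Cl:3]`. Its nitrogen, N5, carries the formal negative charge and holds a chlorine, Cl3. N5 sits on the carbonyl carbon C9, and C9 holds its oxygen O1 by a double bond. Next to C9 stands C2, a carbon with four carbon neighbours: two methyl groups, a benzene ring with a trifluoromethyl group in the para position, and C9 itself.

Here is the step as drawn: `C[C:2](C)(c1ccc(C(F)(F)F)cc1)[C:9](=[O:1])[N-:5][Cl:3]>>C[C:2](C)(c1ccc(C(F)(F)F)cc1)[N:5]=[C:9]=[O:1].[Cl-:3]`.

The step drawn here, read from left to right, is a Hofmann rearrangement of an N-haloamide anion to an isocyanate and a halide ion.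

Reading the two sides of the arrow against each other, C2-N5 is a new bond, C2-C9 breaks and N5-Cl3 breaks. The chlorine leaves as the chloride ion `[Cl-]`, and C9-N5 rises to a double bond in the isocyanate `C[C:2](C)([N:5]=[C:9]=[O:1])c1ccc(C(F)(F)F)cc1`. The two methyl groups and the benzene ring stay on C2 on both sides of the arrow, so that carbon trades one neighbour for another: it lets go of C9 and takes up N5.

Now to the path itself, and to what its numbers mean. Unless something else is named, an energy here is an electronic energy at B3LYP-D3(BJ)/ma-def2-SVP (with p functions on hydrogen) in a conductor-like polarizable continuum model of water and a barrier is counted from the minimum at the reactant end of the path; the geometries were optimised in that medium too. Charges are IAO charges and bond orders are Wiberg bond orders in the IAO basis.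

On the climb, look at the chlorine on N5 and at the link between C2 and C9. 26% into the stretch of the path in which the bonds change, the electronic energy at B3LYP-D3(BJ)/ma-def2-SVP (with p functions on hydrogen) in a conductor-like polarizable continuum model of water stands at 12.6 kcal/mol above the minimum at the reactant end of the path; C2-N5 is 2.27 Å long (bond order 0.15), C2-C9 is 1.76 Å long (0.60), N5-Cl3 is 2.30 Å long (0.47).

How high is the climb from the anion to the top of the pass? The climb comes out as a barrier of 13.2 kcal/mol in electronic energy above the minimum at the reactant end of the path at B3LYP-D3(BJ)/ma-def2-SVP (with p functions on hydrogen) in a conductor-like polarizable continuum model of water. Right beside it stands a barrier of 22.0 kcal/mol in electronic energy above the minimum at the reactant end of the path at ωB97M-V/def2-TZVP//B3LYP-D3(BJ)/ma-def2-SVP (with p functions on hydrogen) in a conductor-like polarizable continuum model of water.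

Where does the transition state lie on the way? 30% of the stretch of the path in which the bonds change lies before the transition state.

And how far have the bond changes come at that point? Judged by how far the bond changes have come at the transition state, 41% on average (under 40% early, over 60% late), the transition state is central; the per cent of the stretch says where it lies on the way, which is another measure.

At the top, how does the loss of Cl3 from N5 compare with the other two drawn bonds? N5-Cl3 is further along than C2-N5 at the transition state, and at the transition state, C2-C9 is less advanced than N5-Cl3.

Do the drawn bonds change together, or one after the other? Along the path C2-C9 changes before C2-N5, and along the path C2-N5 lags behind N5-Cl3.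

Then look at C2-N5, the new bond between the carbon that moves and the nitrogen that has given up its chlorine. 74% into the stretch of the path in which the bonds change, the electronic energy at B3LYP-D3(BJ)/ma-def2-SVP (with p functions on hydrogen) in a conductor-like polarizable continuum model of water stands at 16.7 kcal/mol below the minimum at the reactant end of the path; C2-N5 is 1.78 Å long (bond order 0.65), C2-C9 is 2.18 Å long (0.10), N5-Cl3 is 2.92 Å long (0.01).

From the point at 74% of that stretch the energy has 31.6 kcal/mol yet to fall to the minimum at the product end of the path. For the step as a whole, the calculation gives a -48.3 kcal/mol reaction energy in electronic energy between the minima at the two ends of the path at B3LYP-D3(BJ)/ma-def2-SVP (with p functions on hydrogen) in a conductor-like polarizable continuum model of water. On the same geometries the more reliable ωB97M-V/def2-TZVP gives this step a reaction energy of -40.2 kcal/mol.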